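The azide `N#Cc1ccc([N:9]=[N+:7]=[N-:3])cc1` carries an aryl ring on its terminal nitrogen N9, with a cyano group para to that nitrogen. The alkene `[CH2:2]=[CH:1]OC` carries a methoxy group on C1, while C2 is a bare methylene end. The reaction as drawn is `N#Cc1ccc([N:9]=[N+:7]=[N-:3])cc1.CO[CH:1]=[CH2:2]>>CO[C@H:1]1[N:9](c2ccc(C#N)cc2)[N:7]=[N:3][CH2:2]1`. As drawn, from left to right, this step is a 1,3-dipolar cycloaddition of an azide to an alkene. N9-C1 and N3-C2 are the new bonds, and they close a ring of five atoms. C1-C2 drops to a single bond, and N9-N7 drops to a single bond. The aryl ring stays on N9 and the methoxy group stays on C1 in the product `CO[C@@H]1CN=NN1c1ccc(C#N)cc1`.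

From these groups one would expect a polarity-matched pairing. The cyano group should draw density out of the azide, and the methoxy group should push density into the alkene. The forecaster reasoned that this pairing should bring the barrier noticeably below that of a simple azide with an unactivated alkene. The forecaster argued that bending the linear azide into the ring geometry should still cost energy. For the reaction energy, two pi bonds should give way to two single bonds, and that exchange should release energy. The forecaster thought that the weak nitrogen-nitrogen double bond left in the ring should temper this release. It reasoned that the lost conjugation of the azide with the aryl ring and of the alkene with oxygen should do the same.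

For the numbers that come next, unless the sentence names something else, read every energy as electronic energy at ωB97M-V/def2-TZVP on geometries from B3LYP-D3(BJ)/def2-SVP in the gas phase and every barrier as measured from the separated molecules. The climb to the saddle point comes out as a barrier of 18.3 kcal/mol at ωB97M-V/def2-TZVP//B3LYP-D3(BJ)/def2-SVP in the gas phase, in electronic energy, above the separated molecules. The blind forecast of 14.0 kcal/mol for the barrier in electronic energy above the separated molecules at ωB97M-V/def2-TZVP//B3LYP-D3(BJ)/def2-SVP in the gas phase was 4.3 kcal/mol too low.

The choice of level enters next: one set of structures, the saddle point and the minima on both sides as optimised at B3LYP-D3(BJ)/def2-SVP, gives a barrier in electronic energy above the separated molecules in the gas phase of 11.2 kcal/mol at B3LYP-D3(BJ)/def2-SVP, 15.0 kcal/mol at B3LYP-D3(BJ)/def2-TZVP, 16.8 kcal/mol at ωB97X-D/6-311+G(d,p), 19.5 kcal/mol at ωB97X-D/def2-TZVP and 18.3 kcal/mol at ωB97M-V/def2-TZVP. Counting from the level of the geometries, from B3LYP-D3(BJ)/def2-SVP to B3LYP-D3(BJ)/def2-TZVP//B3LYP-D3(BJ)/def2-SVP the barrier, counted from the separated molecules, rises by 3.8 kcal/mol; both barriers are in electronic energy in the gas phase. The second comparison runs the same way: from B3LYP-D3(BJ)/def2-SVP to ωB97X-D/6-311+G(d,p)//B3LYP-D3(BJ)/def2-SVP the barrier, counted from the separated molecules, rises by 5.6 kcal/mol; both barriers are in electronic energy in the gas phase. In the third, from B3LYP-D3(BJ)/def2-SVP to ωB97X-D/def2-TZVP//B3LYP-D3(BJ)/def2-SVP the barrier, counted from the separated molecules, rises by 8.3 kcal/mol; both barriers are in electronic energy in the gas phase.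

The step leads to the ring. It has a -32.5 kcal/mol reaction energy at ωB97M-V/def2-TZVP//B3LYP-D3(BJ)/def2-SVP in the gas phase, in electronic energy, between the separate, relaxed molecules of the two sides. The blind forecast of -30.0 kcal/mol for the reaction energy in electronic energy between the separate, relaxed molecules of the two sides at ωB97M-V/def2-TZVP//B3LYP-D3(BJ)/def2-SVP in the gas phase was 2.5 kcal/mol too high. The path has a -29.1 kcal/mol reaction energy at ωB97M-V/def2-TZVP//B3LYP-D3(BJ)/def2-SVP in the gas phase, in electronic energy, between the minima at the two ends of the path. The same path shows a -23.9 kcal/mol reaction energy at B3LYP-D3(BJ)/def2-SVP in the gas phase, in electronic energy, between the minima at the two ends of the path.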